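The reactant `C/[N:8]=[N:2]/O[C:5](N)=[O:1]` is an open chain. N8 carries a methyl group and is drawn with a double bond to N2. N2 is tied through an oxygen atom to C5, and C5 bears an amino group and the doubly bonded O1.

What has to change to reach `C[N:8]1[O:1][C:5]2(N)O[N:2]12`? Two bonds are new: C5-N2 forms and N8-O1 forms. The drawn double bond C5-O1 drops to a single bond, and N2-N8 drops to a single bond as well. C5 is already linked to N2 through the chain oxygen, so the new bond between them closes a ring of three atoms in the product, and that ring shares its edge with a second ring holding N8 and O1.

Which atoms take part at the saddle point? There the reacting atoms C5, N2, N8 and O1 form a ring of four atoms.

How are the energies of this step counted? In what follows, barriers are counted from the minimum at the reactant end of the path; unless something else is named they are given in electronic energy, in the gas phase, at B3LYP-D3(BJ)/def2-SVP. The saddle point and the minima on both sides were optimised with that method, and the other methods are single points on those structures.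

How high is the climb with the method of the geometries, and where does the path end? The calculation gives a barrier of 90.1 kcal/mol in electronic energy above the minimum at the reactant end of the path at B3LYP-D3(BJ)/def2-SVP in the gas phase. For the change from one end to the other it gives a reaction energy of 81.6 kcal/mol in electronic energy between the minima at the two ends of the path at B3LYP-D3(BJ)/def2-SVP in the gas phase.

What does the same functional give once its dispersion term is left off? The calculation gives a barrier of 90.4 kcal/mol in electronic energy above the minimum at the reactant end of the path at B3LYP/def2-SVP//B3LYP-D3(BJ)/def2-SVP in the gas phase. Set against the starting method, going from B3LYP-D3(BJ)/def2-SVP to B3LYP/def2-SVP//B3LYP-D3(BJ)/def2-SVP, in electronic energy in the gas phase, moves the barrier, counted from the minimum at the reactant end of the path, by 0.2 kcal/mol, which counts as about the same. Between the two ends it gives a reaction energy of 82.0 kcal/mol in electronic energy between the minima at the two ends of the path at B3LYP/def2-SVP//B3LYP-D3(BJ)/def2-SVP in the gas phase.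

What does the other functional with its own basis set give? For the step from end to end the calculation gives a reaction energy of 76.8 kcal/mol in electronic energy between the minima at the two ends of the path at M06-2X/def2-TZVP//B3LYP-D3(BJ)/def2-SVP in the gas phase. For the climb it gives a barrier of 89.8 kcal/mol in electronic energy above the minimum at the reactant end of the path at M06-2X/def2-TZVP//B3LYP-D3(BJ)/def2-SVP in the gas phase. Against the method of the geometries, going from B3LYP-D3(BJ)/def2-SVP to M06-2X/def2-TZVP//B3LYP-D3(BJ)/def2-SVP, in electronic energy in the gas phase, moves the barrier, counted from the minimum at the reactant end of the path, by 0.3 kcal/mol, which counts as about the same.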